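Let us start at the reactant end of the path, where you have two separate molecules and every bond is still as drawn. One is `FC(F)(F)[C:2]#[N+:8][O-:3]`: a trifluoromethyl group on C2, C2 triply bonded to N8, and N8 carrying a positive formal charge next to the negatively charged O3. The other is `CC[C:5](C)=[CH2:7]`: an alkene whose C5 bears a methyl and an ethyl group, while C7 is a plain methylene end.

What has to happen to reach `CC[C@@:5]1(C)[C:2](C(F)(F)F)=[N:8][O:3][CH2:7]1`? Read it off the drawings. C2-C5 forms. O3-C7 forms. C2-N8 drops to a double bond, and C5-C7 drops to a single bond. The product ring holds C5, C2, N8, O3 and C7, five atoms as drawn, and the substituted carbon C5 ends up next to the carbon that carries the trifluoromethyl group.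

That leaves you with several open questions. How high is the climb? Where on the path does the top lie? How do the two new bonds stand at each place where you stop to look?

Two conventions, and then you can walk. For the energies, barriers are counted from the complex of the two partners; unless something else is named they are given in electronic energy, in the gas phase, at B3LYP-D3(BJ)/def2-SVP. For the bonds, bond orders are Wiberg bond orders in the IAO basis.

Stop near the start of the stretch and look at the two gaps, carbon to carbon and oxygen to carbon. There, 3% into the stretch of the path in which the bonds change, the electronic energy at B3LYP-D3(BJ)/def2-SVP in the gas phase stands at 10.8 kcal/mol above the complex of the two partners; C2-C5 is 2.57 Å long (bond order 0.06), O3-C7 is 2.61 Å long (0.05).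

Now, where is the top? In the computed path, the transition state comes at 32% of the stretch of the path in which the bonds change. Is that a matter of position only, or also of the bonds? Here judged by how far the bond changes have come, the transition state is early. And how many acts does the play have? According to the calculation, the path has a single stage.

Walk on past the top and look at the same two gaps once more, and at the energy beside them. At this stop, 51% into the stretch of the path in which the bonds change, the electronic energy at B3LYP-D3(BJ)/def2-SVP in the gas phase stands at 11.4 kcal/mol above the complex of the two partners; C2-C5 is 2.04 Å long (bond order 0.54), O3-C7 is 2.16 Å long (0.44).

You will want to know when each new bond passes its own midpoint. For the carbon-carbon bond, C2-C5 reaches half of its change at 47% of the stretch of the path in which the bonds change. For the oxygen-carbon bond, O3-C7 reaches half of its change at 53% of that stretch.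

That leaves the height of the climb itself. The path you have just walked has a barrier of 15.8 kcal/mol in electronic energy above the complex of the two partners at B3LYP-D3(BJ)/def2-SVP in the gas phase. What does a second method make of the same geometries? It returns a barrier of 18.6 kcal/mol in electronic energy above the complex of the two partners at ωB97M-V/def2-TZVP//B3LYP-D3(BJ)/def2-SVP in the gas phase.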